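What does this step do to its seven-membered ring, atom by atom?

Start from the drawing, `C[C:8]1=[CH:7][CH2:4][S:5](=O)(=O)[CH2:6][CH:1]=[C:3]1c1ccccc1Cl>>C/[C:8]([CH:7]=[CH2:4])=[C:3](\c1ccccc1Cl)[CH:1]=[CH2:6].O=[S:5]=O`, and look at what surrounds the sulfur. S5 carries two oxygen atoms and sits between two methylene carbons, C4 and C6. Next to C4 stands C7, a ring carbon with one hydrogen, and next to C6 stands C1, likewise with one hydrogen. Beyond C7 stands C8, which bears a methyl group; beyond C1 stands C3, which bears a phenyl ring with a chlorine on the carbon beside the point of attachment.

The step drawn here, read from left to right, is a cheletropic loss of sulfur dioxide from a 2,7-dihydrothiepine 1,1-dioxide to a hexa-1,3,5-triene whose middle double bond is cis along the chain. In the triene that forms, the chain runs cis through the middle double bond, so the two other groups on that bond, one of them a methyl group, stand cis to each other; whether the bond is labelled E or Z depends only on the priority ranks of its groups.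

On the left side there is a single molecule, a seven-membered ring closed through S5, with C7-C8 and C3-C1 drawn as its two double bonds and C8-C3 as the single bond between them. On the right side there are two molecules: sulfur dioxide, which is S5 with its two oxygens, and an open chain of six carbons with C4 and C6 as its two ends. Two bonds break, C4-S5 and C6-S5, and S5 leaves with nothing from the carbon skeleton. No two atoms that stood apart become bonded. The new double bonds lie in the carbon skeleton: C4-C7 rises to a double bond, C1-C6 rises to a double bond, and C8-C3 rises to a double bond. C7-C8 drops to a single bond, and C3-C1 drops to a single bond.

The comparison is of electronic energies in the gas phase; one set of geometries, optimised at B3LYP-D3(BJ)/def2-SVP, serves both levels; a reaction energy is the difference between the separate, relaxed molecules of the two sides. At B3LYP-D3(BJ)/def2-SVP this step's reaction energy is 15.8 kcal/mol; at ωB97M-V/def2-TZVP it is 23.3 kcal/mol: the reaction energy shifts by +7.5 kcal/mol. Over 137 counted steps of this class, the median shift is +7.2 kcal/mol, with eight of ten between +5.3 kcal/mol and +8.6 kcal/mol; this step is among those counted and lies inside that span. With a further step of this class in hand, the class's rule gives its reaction energy at ωB97M-V/def2-TZVP as the one at B3LYP-D3(BJ)/def2-SVP plus 7.2 kcal/mol; the margin is 1.9 kcal/mol (how far the span above reaches from its median); it is the shift's spread that the margin measures: how near either level comes to the true value is another matter. This step by the rule: 15.8 kcal/mol plus 7.2 kcal/mol comes to 23.0 kcal/mol, where ωB97M-V/def2-TZVP gives 23.3 kcal/mol; 0.3 kcal/mol apart, inside the margin.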